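Two new bonds have to be made in `[CH:2]#[N+:4][NH-:9].COC(=O)[C:1](C1CC1)=[O:3]>>COC(=O)[C@:1]1(C2CC2)[NH:9][N:4]=[CH:2][O:3]1`: C2-O3 and N9-C1. The step drawn here, read from left to right, is a 1,3-dipolar cycloaddition of a nitrile imine to a carbonyl group. One molecule, `[CH:2]#[N+:4][NH-:9]`, is a chain of three atoms: C2 carries one hydrogen and is triple-bonded to N4, N4 carries the formal positive charge, and N9 carries one hydrogen and the formal negative charge. The other, `COC(=O)[C:1](=[O:3])C1CC1`, is a ketone whose carbonyl carbon C1 is double-bonded to O3 and bears two groups, a cyclopropyl group and a methyl ester group, the ester's own carbonyl carbon being joined directly to C1. The two ends of the chain meet the two ends of the ketone carbonyl: C2 bonds to O3, and N9 bonds to C1. O3-C1 drops to a single bond. C2-N4 is drawn triple on the left and double on the right. The product `COC(=O)[C@:1]1(C2CC2)[NH:9][N:4]=[CH:2][O:3]1` has a new five-membered ring of C1, N9, N4, C2 and O3, with both formal charges gone, and C1 is now a stereocentre holding O3, N9, the cyclopropyl group and the ester group. Gas phase, electronic energies, barriers from the separated molecules; the geometries come from B3LYP-D3(BJ)/def2-SVP. At B3LYP-D3(BJ)/def2-SVP this step's barrier is 2.3 kcal/mol, at ωB97M-V/def2-TZVP 4.6 kcal/mol: a move by +2.3 kcal/mol. Computed alike, 60 steps of its class show a median move of +2.9 kcal/mol; between +1.6 kcal/mol and +4.7 kcal/mol fall eight of ten moves: this step lies inside that span. The ωB97M-V/def2-TZVP barrier of a next step computed alike is estimated from its B3LYP-D3(BJ)/def2-SVP barrier by adding the class's median, and 1.8 kcal/mol is the allowance: it held in eight of ten or more of these steps. With no median added, this step's two barriers, 2.3 kcal/mol and 4.6 kcal/mol, are 2.3 kcal/mol apart; the sum comes to 5.2 kcal/mol with the median, 0.6 kcal/mol away: within the allowance. This step does not belong to the 60 steps counted.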